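The bonds that have to be made and broken are named by the atom labels of the reaction as drawn: `CC/[C:6](=[CH:7]/[CH:9]=[CH2:2])[CH:4]=[CH2:8]>>CC[C:6]1=[CH:4][CH2:8][CH2:2][CH:9]=[CH:7]1`. As drawn, from left to right, this step is a 6 pi electrocyclic ring closure. One new bond has to be made: C2-C8, between the two methylene ends of the open chain. No bond is lost outright; the other five changes are changes of bond order. The reactant is a hexatriene, a chain of six carbons running C2, C9, C7, C6, C4, C8, with double bonds at C2-C9, C7-C6 and C4-C8, and single bonds at C9-C7 and C6-C4 linking them. C2-C9 drops to a single bond. C7-C6 drops to a single bond. C4-C8 drops to a single bond. C9-C7 rises to a double bond. C6-C4 rises to a double bond. The chain has one substituent, an ethyl group on C6, which is a carbon of the central double bond. C2 and C8 each bear two hydrogens, and C9, C7 and C4 bear one hydrogen each. As drawn, C9 and C4 stand on the same side of the C7-C6 double bond, with the ethyl group on the side opposite C9. The ethyl group takes part in none of the bond changes. The product is a cyclohexadiene: C2-C8 closes a ring of six carbons, C2 and C8 are now neighbouring ring methylene carbons, and the new double bonds at C9-C7 and C6-C4 are linked through C7-C6, with the ethyl group on C6. Electronic energies in the gas phase, barriers from the reactant at its lowest located minimum; both levels on geometries from B3LYP-D3(BJ)/def2-SVP. This step's barrier is 27.9 kcal/mol at B3LYP-D3(BJ)/def2-SVP and 30.0 kcal/mol at ωB97M-V/def2-TZVP: it moves by +2.1 kcal/mol. Of its class 171 steps are computed alike: for them that move has a median of +1.8 kcal/mol, and eight of ten lie between +1.0 kcal/mol and +3.1 kcal/mol: this step lies inside that span. For a next step of this class computed alike: add the class's median to the barrier at B3LYP-D3(BJ)/def2-SVP and allow for 1.3 kcal/mol: so near the sum came to the barrier at ωB97M-V/def2-TZVP in eight of ten or more of these steps. For this step too the sum came within the allowance: 29.7 kcal/mol, 0.3 kcal/mol from its barrier at ωB97M-V/def2-TZVP.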